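I start with what the forecaster could see: the two structures, the bonds that change, and the question. It could see no number of the calculation. I put myself in the same place and read the drawing.

The reactant is `[H]/N=C(/C)[N@@+:1](N)([CH:2]=C)[CH2-:7]`. N1 carries a formal positive charge and four substituents. One is C7, a methylene carbon with a formal negative charge. One is C2, the inner carbon of a vinyl group. The other two are an amino group and the carbon of an imine that bears a methyl group. The product is `[H]/N=C(/C)[N:1](N)[CH2:7][CH:2]=C`. Both formal charges are gone. C7 now stands between N1 and C2.

What has to happen? C7-C2 forms. N1-C2 breaks. Both bonds share C2, and C7 is already bonded to N1. So the three reacting atoms make a ring of three atoms at the saddle point. The vinyl group moves from nitrogen to the neighbouring carbon.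

Now the forecast. The forecaster reasoned that the loss of the charge separation should make the step strongly downhill. It reasoned that the energy-rich reactant should keep the barrier from being enormous, although it thought that such a three-centre shift would be electronically awkward. The forecaster expected the pi system on C2 to take up density from the approaching carbanion, and it expected that to ease the shift compared with an alkyl group. It mistakenly thought that the imine-bearing group, which in fact withdraws electrons and cannot conjugate with an ammonium centre, would stabilise the positive nitrogen, and on that premise it expected the group to push the barrier up slightly. From these points the forecaster guessed its barrier.

On geometry, the forecaster pictured C2 as a bridge between N1 and C7. It expected both partial bonds to be extended to a comparable degree. The new bond should still be long, and the breaking bond should be clearly stretched beyond a normal single bond. The forecaster reasoned that both bonds would be about midway in their change, so it guessed a central transition state.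

I turn to the calculation, geometry before energy. The calculation finds a saddle point with a single imaginary frequency of 490i cm-1. It gives 1.84 Å for C7-C2 and 1.49 Å for N1-C2 at the transition state. For the breaking bond I want a reference, and the calculation gives N1-C2 measuring 1.47 Å at the reactant end of the path. For the forming bond the reference is C7-C2 measuring 1.51 Å at the product end of the path.

How far has each bond gone? A word on definitions: the charges are IAO charges and the bond orders are of Wiberg's kind, in the IAO basis, at B3LYP-D3(BJ)/def2-SVP. By that count, C7-C2 has covered 48% of the way to its product bond order at the transition state. For the other bond, N1-C2 has covered 11% of the way to its product bond order. As for the sequence, along the path N1-C2 lags behind C7-C2. The motion at the saddle point can be asked the same thing: C7-C2 makes up 96% of the stretching of the two forming and breaking bonds in the imaginary mode. And the path runs in one stage.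

The carbanion carbon is worth a look. The calculation gives C7 with a charge of -0.63 e at the reactant end of the path, then C7 with a charge of -0.42 e at the transition state.

Now I need energies, and a convention goes with them: what follows is electronic energy at ωB97M-V/def2-TZVP on geometries from B3LYP-D3(BJ)/def2-SVP in the gas phase wherever nothing else is named, with each barrier counted from the minimum at the reactant end of the path. The calculation gives a barrier of 13.1 kcal/mol in electronic energy above the minimum at the reactant end of the path at ωB97M-V/def2-TZVP//B3LYP-D3(BJ)/def2-SVP in the gas phase. For the whole step it gives a reaction energy of -80.5 kcal/mol in electronic energy between the minima at the two ends of the path at ωB97M-V/def2-TZVP//B3LYP-D3(BJ)/def2-SVP in the gas phase.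

I go through the items one by one. On the barrier: the blind forecast of 24.0 kcal/mol for the barrier in electronic energy above the minimum at the reactant end of the path at ωB97M-V/def2-TZVP//B3LYP-D3(BJ)/def2-SVP in the gas phase came out 10.9 kcal/mol too high. On the forming bond: the blind forecast of 2.05 Å for C7-C2 at the transition state came out 0.21 Å too long. On the breaking bond: the forecast of 1.85 Å for N1-C2 came out 0.36 Å too long. On the place of the saddle point along the path: the blind forecast that the transition state would be central does not hold: the transition state is early.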